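`C#C[CH:9](/[N:6]=[CH:8]\C)[CH3:3]`

Read from the drawing, the reacting centre is C9, a carbon that carries four different groups: an ethynyl group, the methyl carbon C3, the hydrogen H9 and the imine nitrogen N6. The neighbour of that nitrogen, C8, bears a methyl group and a hydrogen, and the drawn double bond runs from N6 to C8. The reaction as drawn is `C#C[CH:9](/[N:6]=[CH:8]\C)[CH3:3]>>C#C[C-:9]=[N+:6]=[CH:8]C.[CH4:3]`. Sorted by what happens to the bonds, this step stands with steps that start from one molecule, from two public data sets, recomputed at one level, in which likewise a carbon-hydrogen bond forms, a carbon-carbon bond breaks, a carbon-hydrogen bond breaks and a carbon-nitrogen single bond becomes a double bond. For the class it counts which bonds change and which of them share an atom, nothing else in the molecule; no member has more than 10 non-hydrogen atoms. The reactant is a single open-chain molecule, and the two products are separate molecules. Three of the changing bonds meet in the atoms C3, H9 and C9. C9-H9 breaks and C3-C9 breaks, which takes two of the four groups off C9. The new bond C3-H9 forms between the two atoms released from C9, and this methyl carbon with H9 ends as methane. At the saddle point C3, H9 and C9 form a ring of three atoms, and N6 and C8 lie outside it. C9-N6 rises to a double bond. C9 now bears only the ethynyl group and N6, along with a formal negative charge. N6, doubly bonded to C9 and to C8, bears a formal positive charge. One level throughout, B3LYP-D3(BJ)/def2-SVP, gas phase, geometries and harmonic frequencies included; in this class one molecule passes through the saddle point; each barrier is taken from the minimum at the reactant end of the path. A barrier with zero-point energy is the electronic barrier plus the change in the energy that vibrations retain at absolute zero. For this step the calculation gives 68.4 kcal/mol in electronic energy and 63.1 kcal/mol with zero-point energy: its correction is -5.3 kcal/mol. Among 89 steps of this class the correction runs from -5.6 kcal/mol to -4.2 kcal/mol in four cases of five, with -5.0 kcal/mol as its median; the step told here lies inside that range. The rule to carry over: electronic barrier less 5.0 kcal/mol gives the barrier with zero-point energy, within 0.8 kcal/mol for at least four in five counted steps. Checked on this step itself: 63.4 kcal/mol from the rule, 63.1 kcal/mol from the calculation, a distance of 0.3 kcal/mol, inside the margin. On the same geometries the more reliable ωB97M-V/def2-TZVP gives this step an electronic barrier of 80.6 kcal/mol.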